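`CCC[C@H:9]1[CH2:8][C:7](=O)[O:1]1>>CCC[CH:9]=[CH2:8].O=[C:7]=[O:1]`

`N#Cc1cccc([C@@H:9]2[CH2:8][C:7](=O)[O:1]2)c1>>N#Cc1cccc([CH:9]=[CH2:8])c1.O=[C:7]=[O:1]`

One class holds both reactions shown: taken from left to right as drawn, either one is a loss of carbon dioxide from a beta-lactone ([2+2] cycloreversion to an alkene).

One group changes between the two: the propyl member has a propyl group on C9, and the 3-cyanophenyl member has a 3-cyanophenyl group there. Left-hand side, in each member: one molecule, a beta-lactone with a four-membered ring. Ring order is O1, C7, C8, C9, closing back to O1. C7 is the carbonyl carbon, C8 a methylene, and C9 carries one hydrogen plus the varied group. Right-hand side, in each member: two molecules, carbon dioxide and an alkene. Carbon dioxide takes C7, O1 and the carbonyl oxygen; the alkene takes C8 and C9. Same bond changes in both members: C8-C7 and C9-O1 are gone, two opposite edges of the ring. C8-C9 rises to a double bond, and so does O1-C7. Note the position: the varied group stands directly on C9, an atom whose bonds change, on both sides, first on the ring carbon and then on the alkene carbon. The propyl group is joined there through its methylene end. In the 3-cyanophenyl group, the benzene ring is joined to C9, and the cyano group sits meta to that link, away from the changing bonds.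

The structures of reactants and products were optimised once, at B3LYP-D3(BJ)/def2-SVP, and their harmonic frequencies come from that level too; both reaction energies are defined alike: the difference between the separate, relaxed molecules of the two sides, with the left-hand side subtracted; only the kind of energy changes; level and medium stay B3LYP-D3(BJ)/def2-SVP and the gas phase; which member has the lower, that is the more negative, reaction energy is said only for differences above 1.0 kcal/mol; each free energy is that of ideal gases at 1 atm and 298.15 K; two product molecules have more free motion than the one reactant had, and only the free energy counts that gain of entropy.

The propyl member has a reaction energy of -6.9 kcal/mol in electronic energy, the 3-cyanophenyl member one of -11.9 kcal/mol, so that the 3-cyanophenyl member lies 5.0 kcal/mol lower.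

Taken in free energy, the reaction energy is -20.8 kcal/mol in the propyl member's case and -25.3 kcal/mol in the 3-cyanophenyl member's; the difference comes to 4.5 kcal/mol, and the lower value belongs to the 3-cyanophenyl member.

On paper, the 3-cyanophenyl member's reaction forwards and the propyl member's backwards add up to an exchange, whose energy is the 3-cyanophenyl member's reaction energy less the propyl member's.

The propyl member's reaction energy shifts by -13.9 kcal/mol between electronic energy and free energy; the 3-cyanophenyl member's shifts by -13.4 kcal/mol; the difference was -5.0 kcal/mol and becomes -4.5 kcal/mol: a change of 0.5 kcal/mol.

For this class the count runs over 196 pairs, which draw on 106 reactions: the median shift of a reaction energy is 13.7 kcal/mol in size, the median change of a difference 0.4 kcal/mol; eight in ten differences change by 0.7 kcal/mol or less; a lower member is named in electronic energy in 140 pairs; in free energy that member stays lower in 133, gives way in none, and the call is too close in 7; this pair is part of that count.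

Given a further pair from this class, take the difference as it stands in electronic energy and use that value in free energy: eight pairs out of ten stay within 0.7 kcal/mol; the ranking is kept in 133 of 140 ranked pairs; single reaction energies are shifted at least twice as much, 13.7 kcal/mol against 0.4 kcal/mol in the median; whether the harmonic treatment is right in itself, these counts do not say.

For this pair the rule is off by 0.5 kcal/mol, a miss within the 0.7 kcal/mol that covers eight pairs in ten; and the 3-cyanophenyl member keeps the lower reaction energy from electronic energy to free energy.

How often such an estimate holds was counted on some computed cases of the class; for further cases it may hold less often.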